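`C[C:4](=O)[O:9][CH:10](O)O`

H10-C10 is where these notes begin: a carbon-hydrogen bond of the starting molecule `CC(=O)OC(O)O`, and one that the opening step breaks. With labels on the atoms that matter: `O[CH:10](O)[O:9][C:4](=[O:3])[CH3:6]`. Reading the drawing for myself: C10 carries two hydroxyl groups, H10 and the ester oxygen O9. On its other side O9 is bonded to the carbonyl carbon C4. C4 has a double bond to O3 and a single bond to the methyl carbon C6, and H6 is one of the three hydrogens on C6. H10, C10, O9 and C4 make a row of four atoms, and the two atoms at its tips, H10 and C4, are unbonded in this drawing.

In step 1 C4-H10 forms and H10-C10 and C4-O9 break. What molecules does that give? With C4-O9 broken, the skeleton is in two parts. The acetyl part is `CC=O`, labelled `[CH:4](=[O:3])[CH3:6]`: an aldehyde carbon with its oxygen O3, its hydrogen H10 and its methyl group. The part around C10 is `O=C(O)O`, labelled `O[C:10](O)=[O:9]`. There C10 keeps both hydroxyl groups and has no hydrogen. C10-O9 rises to a double bond, as the drawing of this product shows.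

Now the saddle point, where the reacting atoms form a ring of four atoms: C4, H10, C10 and O9. How long are the three bonds that form or break? The optimised structure has lengths of 1.40 Å for C4-H10 and 1.40 Å for H10-C10 and 1.77 Å for C4-O9 at the saddle point of step 1. A note to myself on definitions: the charges are IAO charges and the bond orders are of Wiberg's kind, in the IAO basis, at B3LYP-D3(BJ)/def2-SVP on the data set's geometries. The three bonds come with a C4-H10 bond order of 0.40 at the saddle point of step 1, an H10-C10 bond order of 0.41 and a C4-O9 bond order of 0.46. The fourth side of the ring shows a C10-O9 bond order of 1.19.

How high is the barrier? All energies here are electronic energies, without zero-point or thermal corrections, at B3LYP-D3/TZVP in the gas phase; a barrier counts from the side before its step, each molecule optimised on its own. The RGD1 data set reports no path followed from any of these saddle points at a DFT level: it tied each to its reaction by a trained classifier; the energies, at B3LYP-D3/TZVP, are the set's; the bond orders and charges, at B3LYP-D3(BJ)/def2-SVP on its geometries, are ours. The computed answer is a barrier of 60.2 kcal/mol for step 1. Between the two sides stands a reaction energy of 17.0 kcal/mol for step 1.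

Which of several like atoms carries a label into the next step is our convention, no finding; otherwise an atom keeps its label throughout.

For the second step the reactant side is the pair `[CH3:6][CH:4]=[O:3]` and `[O:9]=[C:10](O)O`. What do the drawings offer? In the aldehyde, H6 sits on the methyl carbon C6, C6 is bonded to C4, and C4 has its double bond to O3 and carries the former H10. In the partner, C10 has its double bond to O9 and two hydroxyl groups. In step 2 C4-H6 and C6-O9 and C10-O3 form and C6-H6 breaks. The result is one molecule, `OC1(O)OCCO1`, labelled `O[C:10]1(O)[O:3][CH2:4][CH2:6][O:9]1`. It has a ring of five atoms: C10, O3, C4, C6 and O9. C10 has four oxygen neighbours here, the two hydroxyl oxygens and the two ring oxygens. C4 carries the former H10 and the former H6 and is a methylene group, and C6 is a methylene group as well, bonded to O9. C4-O3 drops to a single bond, and C10-O9 drops to a single bond too; both are drawn that way in the product.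

At the saddle point of this step the reacting atoms form a ring of six atoms. Round the ring: H6, C6, O9, C10, O3, C4. How do the four bonds that form or break look there? The geometry shows lengths of 1.20 Å for C4-H6 and 2.00 Å for C6-O9 and 2.34 Å for C10-O3 and 1.73 Å for C6-H6 at the saddle point of step 2. For the two bonds to H6 there are a C4-H6 bond order of 0.67 and a C6-H6 bond order of 0.20. The two new carbon-oxygen bonds show a C6-O9 bond order of 0.33 and a C10-O3 bond order of 0.16. The two remaining sides of the ring have a C10-O9 bond order of 1.49 and a C4-O3 bond order of 1.27. Here the calculation finds a barrier of 61.4 kcal/mol for step 2. In the other direction there is a reverse barrier of 56.1 kcal/mol for step 2, and the two sides are set apart by a reaction energy of 5.3 kcal/mol for step 2.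

From the first structure to the last, by the labels: C4-H10, C4-H6, C6-O9 and C10-O3 are there at the end and were not at the start; H10-C10, C4-O9 and C6-H6 were there at the start and are not at the end.

The numbers do not say that a molecule would take this road: the data set holds each step as an entry of its own, and the joining is ours: one entry's product side is the next entry's reactant side, and its energies in the two entries agree within 0.05 kcal/mol.

The opening group of numbers sets single barriers beside heights counted over the whole road, and says where the road stops. The largest barrier is step 2's, 61.4 kcal/mol; the largest rise, 78.4 kcal/mol, runs from the starting molecule to step 2's saddle point; both end at that saddle point: judged by electronic energy, no step of this chain is called the slowest. The arithmetic for that saddle point: step 2's barrier, 61.4 kcal/mol, is counted from the products of step 1, which lie 17.0 kcal/mol above the starting molecule: so the saddle point of step 2 lies 78.4 kcal/mol above the starting molecule. This chain ends 22.3 kcal/mol above the starting molecule.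

The closing group is about the top of this road and about the two directions open to the pair of molecules in the middle. From the starting molecule to the saddle point of step 2 this chain rises by 78.4 kcal/mol: the largest rise from any of its points to a later saddle point. The saddle point of step 2, 78.4 kcal/mol above the starting molecule, is the highest point of this chain. For the pair in the middle: from the products of step 1 it is 43.2 kcal/mol back over step 1's saddle point and 61.4 kcal/mol on over step 2's: the way back is the lower one.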